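`CCC[C:9](CCC)=[O+:1][O-:5].[OH2:2]>>CCC[C:9](CCC)([O:1][OH:5])[OH:2]`

`CCC[C:9](CCC)=[O+:1][O-:5].C[OH:2]>>CCC[C:9](CCC)([O:1][OH:5])[O:2]C`

The two reactions shown share their class: either one, taken from left to right as drawn, is an addition of the O-H bond of a single water or alcohol molecule across a carbonyl oxide, computed in the gas phase.

The single change between the two structures: the group on O2 that stays there throughout is a hydrogen in the hydrogen member and a methyl group in the methyl member. Don't mix it up with H2, a separate atom on O2 in both members. Left-hand side of each reaction: two separate molecules. One is the carbonyl oxide, identical in both members, with C9 carrying two propyl chains and double-bonded to O1; O1 has the positive charge and is joined to O5, which has the negative charge. The other is the partner, water in the hydrogen member and methanol in the methyl member. Right-hand side: one neutral molecule. New bonds there are C9-O2 and O5-H2. O2-H2 is gone, and C9-O1 drops to a single bond. So O5 now ends in H2, and O2 hangs on C9 as a hydroxyl group in the hydrogen member and a methoxy group in the methyl member. Position of the varied group: directly on O2, an atom whose bonds change, on both sides, alongside H2 on the left-hand side and alongside C9 on the right-hand side.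

Which member has the lower, that is the more negative, reaction energy is said only for differences above 1.0 kcal/mol; right-hand side less left-hand side, taken between the separate, relaxed molecules of the two sides: that is either member's reaction energy; the four reaction energies are computed at B3LYP-D3(BJ)/def2-SVP for the gas phase; structures are not part of the comparison: reactants and products are those of B3LYP-D3(BJ)/def2-SVP, and so are the harmonic frequencies; free energy is meant at 298.15 K, with each molecule as an ideal gas at 1 atm; where two molecules become one, the free motion of two is traded for vibration in one, and the entropy so lost puts the reaction energy in free energy above the electronic one.

In electronic energy, -43.7 kcal/mol is computed as the reaction energy of the hydrogen member, -43.3 kcal/mol as that of the methyl member; with a difference of 0.4 kcal/mol no lower member is named.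

In free energy the reaction energy of the hydrogen member is -28.5 kcal/mol and that of the methyl member -27.0 kcal/mol: the hydrogen member is lower in reaction energy by 1.5 kcal/mol.

Subtracting the hydrogen member's reaction energy from the methyl member's gives the energy of a formal exchange: the methyl member's reaction forwards, the hydrogen member's backwards.

The step from electronic energy to free energy changes the reaction energy of the hydrogen member by +15.2 kcal/mol and that of the methyl member by +16.3 kcal/mol; that takes the difference from +0.4 kcal/mol to +1.5 kcal/mol: a change of 1.1 kcal/mol.

For this class the count runs over 132 pairs, which draw on 95 reactions: by size, reaction energies shift by 15.4 kcal/mol in the median and differences change by 0.7 kcal/mol; eight in ten differences change by no more than 1.6 kcal/mol; a lower member can be named in electronic energy in 87 pairs: in free energy the same member is lower in 79, the other in 1, and the call is too close in 7; the pairs counted for the class include this pair.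

On a further pair from this class, take the difference in free energy to be its value in electronic energy: within 1.6 kcal/mol of that value eight times out of ten; of the 87 ranked pairs the ranking survives in 79; one reaction energy alone shifts by 15.4 kcal/mol in the median, at least double the 0.7 kcal/mol of a difference; agreement between the two settings is counted; the accuracy of the harmonic treatment is a separate matter.

This pair: a change of 1.1 kcal/mol in the difference, within the 1.6 kcal/mol that covers eight pairs in ten; and a ranking is possible in free energy (the hydrogen member lower) but not in electronic energy.

How often such an estimate holds was counted on some computed cases of the class; for further cases it may hold less often.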